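On seeing `c1(C2=NN(/C(C)=N\OC(=O)/[CH:9]=[CH:5]/c3ccccc3)[C@@H](C2)OC)ccccc1.[cH:1]1[cH:6][cH:4][cH:2]o1>>O=C(O/N=C(\N1[C@H](OC)CC(=N1)c1ccccc1)C)[C@H:9]1[C@H:2]2[CH:4]=[CH:6][C@H:1](O2)[C@@H:5]1c1ccccc1`, the forecaster reasoned that the furan would be a poor diene because the ring would give up a stabilisation of its own. That loss should push the barrier up. The forecaster saw the structures, the bonds that change, the method and the questions, and no number.

What can anyone read off the drawing? The substrate carries an alkene between C9 and C5, with the ester carbonyl on C9 and the phenyl group on C5. In the furan, C1 and C2 are the ring carbons beside the oxygen, and C6 and C4 lie between them. Two bonds form, C5-C1 and C9-C2. In the product, C9-C5 is a single bond, a double bond joins C6 and C4, and the oxygen bridges C1 and C2.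

The drawing shows a Diels-Alder reaction.

What would decide the height of the barrier? The forecaster reasoned that the acyl oxime ester group would be a somewhat stronger acceptor than a plain alkyl ester. It expected this to help modestly. Against that, the phenyl group on C5 should hinder the approach, and it should also lose part of its conjugation with the alkene. That should raise the barrier. The forecaster expected attraction by dispersion between the furan and the large substrate to lower the number somewhat.

And the two new bonds? The forecaster pictured electrons flowing from the furan into the alkene. It reasoned that C5 would be the electrophilic end and that charge would build up on C9. It expected C5-C1 to be the shorter of the two at the transition state. It reasoned that the phenyl group would oppose this imbalance in part, and that the imbalance should stay moderate. It also pictured a fairly late saddle point.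

How high does the barrier stand? OrbMol v2 (a neural network potential) provided both geometries and energies. The potential imitates ωB97M-V/def2-TZVPD. Energies and geometries both carry a correction from a small network trained on similar steps at the potential's target DFT level. The zero is the isolated molecules, in gas-phase electronic energy. For this step the calculation finds a barrier that comes to 18.3 kcal/mol. The blind forecast of 19.0 kcal/mol for the barrier lay 0.7 kcal/mol too high. A single initial conformer underlies the barrier.

What separates the two sides of the drawing? The step comes with a reaction energy of -13.0 kcal/mol, between the isolated, relaxed molecules of both sides.

What has to be known next is how far each bond has changed at the transition state. GFN2-xTB gave both the charges and the Wiberg bond orders. The two forming bonds show a bond order of 0.40 for C5-C1 at the saddle and a bond order of 0.36 for C9-C2. The old alkene bond has a bond order of 1.38 for C9-C5. Inside the furan ring stand a bond order of 1.29 for C1-C6, a bond order of 1.57 for C6-C4 and a bond order of 1.29 for C4-C2.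

And the distances? For reference, the new single bonds appear as C5-C1 at 1.56 Å in the path's last minimum and C9-C2 at 1.55 Å at the path's product end. The optimised saddle point shows C5-C1 of length 2.07 Å. The forecast of 2.14 Å for C5-C1 came out 0.07 Å too long. The other forming bond appears as C9-C2 at 2.12 Å at the saddle point. The guess of 2.34 Å for C9-C2 ended up 0.22 Å too long. The carbonyl group on the alkene lies under the diene (endo), and the other approach is not told here.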